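What did the forecaster have in front of it? The two drawn molecules, the product, the list of bonds that change, and the question. It had no energy, no distance, no bond order. I start from the same place.

I fix the names. In what comes next, partner A is `CC[C:7]1=[CH:1][CH:9]=[CH:6]C1`, which bears C1, C6, C7 and C9, and partner B is `C[N:4]=[O:8]`, which bears N4 and O8. The product is `CC[C@:7]12[CH:1]=[CH:9][C@H:6](C1)[N:4](C)[O:8]2`. I read the drawn structures. C7 carries the ethyl group. C6 is the other end of the four-carbon chain and carries a hydrogen. C6-N4 forms. C7-O8 forms. C9-C1 rises to a double bond. C6-C9 drops to a single bond, and C1-C7 drops to a single bond as well. N4-O8 drops to a single bond. The reacting atoms make a ring of six at the transition state, and the path is the exo one.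

Now the forecaster's line of thought. The forecaster reasoned that nitrogen would bond readily to the unsubstituted, accessible end of the chain. It reasoned that the ethyl group would get in the way of oxygen, so the carbon-oxygen bond should trail. It therefore expected the carbon-nitrogen contact to be the closer of the two at the saddle point. On the energy, the forecaster argued that a cyclic diene is already set up to react. It thought that the nitroso group should have a low empty orbital, so the climb should be an easy one. The forecaster assumed that the ethyl group would help a little electronically and cost a little by its size. Finally, the forecaster judged that the reaction would release plenty of energy, so the transition state should be early, with both new bonds expected to be still long.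

I turn to the geometry. For the nitrogen end, the optimised saddle point has a C6-N4 distance of 1.88 Å at the transition state. The forecast of 2.08 Å for C6-N4 was 0.20 Å too long. At the end of the path this bond settles to a C6-N4 distance of 1.49 Å at the product end of the path. Next the oxygen end. There I find a C7-O8 distance of 2.27 Å at the transition state. On this second contact, the forecast of 2.35 Å for C7-O8 was 0.08 Å too long, which counts as a hit. The finished bond shows a C7-O8 distance of 1.46 Å at the product end of the path.

How far have the bonds come? I need a yardstick: bond orders are Wiberg bond orders in the IAO basis and charges are IAO charges, at B3LYP-D3(BJ)/def2-SVP. With it, C6-N4 has made 55% of its change in bond order at the transition state. For the other bond, C7-O8 has made 31% of its change in bond order. As a single figure, the two forming bonds have made 43% of their change in bond order on average. As for where the saddle point lies, the blind forecast that the transition state would be early does not hold: the saddle point is central.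

I check the electrons next. Among the frontier orbitals, the gap from the HOMO of partner A to the LUMO of partner B at B3LYP-D3(BJ)/def2-SVP, 3.4 eV, is smaller than the gap from the HOMO of partner B to the LUMO of partner A at B3LYP-D3(BJ)/def2-SVP, 5.7 eV. In the computed charges, partner A has given up 0.28 e of charge at the transition state. Oxygen goes from -0.25 e on O8 at the reactant end of the path to -0.37 e on O8 at the transition state.

Now the energies. The convention comes in here: barriers are counted from the separated molecules; unless something else is named they are given in electronic energy, in the gas phase, at ωB97X-D/def2-TZVP//B3LYP-D3(BJ)/def2-SVP. The overall change is a -17.5 kcal/mol reaction energy in electronic energy between the separate, relaxed molecules of the two sides at ωB97X-D/def2-TZVP//B3LYP-D3(BJ)/def2-SVP in the gas phase. I look at the medium. In the calculation, going from the gas phase to the SMD (solvation model based on density) continuum model of acetonitrile at B3LYP-D3(BJ)/def2-SVP, in electronic energy, moves the barrier, counted from the separated molecules, by 0.2 kcal/mol, which counts as about the same. Then the methods. One functional yields a 13.1 kcal/mol barrier in electronic energy above the separated molecules at PBE0-D3(BJ)/def2-TZVP//B3LYP-D3(BJ)/def2-SVP in the gas phase. Another yields a 15.0 kcal/mol barrier in electronic energy above the separated molecules at B3LYP-D3(BJ)/def2-TZVP//B3LYP-D3(BJ)/def2-SVP in the gas phase. The reference value is a 20.2 kcal/mol barrier in electronic energy above the separated molecules at ωB97X-D/def2-TZVP//B3LYP-D3(BJ)/def2-SVP in the gas phase. Against that number, the blind forecast of 13.0 kcal/mol for the barrier in electronic energy above the separated molecules at ωB97X-D/def2-TZVP//B3LYP-D3(BJ)/def2-SVP in the gas phase was 7.2 kcal/mol too low.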